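`C[C@H:8]1[O:4][C:2](=O)[CH2:9][CH:5]=[C:6]1c1ccoc1`

C9-C2 and C8-O4 are the two bonds that have to break; no bond forms between atoms that are apart in the reactant, and every other change is a shift of bond order along the atoms of the ring. The reaction with its labels: `C[C@H:8]1[O:4][C:2](=O)[CH2:9][CH:5]=[C:6]1c1ccoc1>>C/[CH:8]=[C:6](\c1ccoc1)[CH:5]=[CH2:9].O=[C:2]=[O:4]`.

The reactant, `C[C@H:8]1[O:4][C:2](=O)[CH2:9][CH:5]=[C:6]1c1ccoc1`, is a six-membered cyclic ester with one carbon-carbon double bond in the ring. Going round it from the stereocentre: C8 carries a methyl group and one hydrogen and is bonded to the ring oxygen O4. O4 is bonded to the carbonyl carbon C2, which holds the exocyclic oxygen. C2 is bonded to the methylene carbon C9, and C9 to C5, which carries one hydrogen. C5 is double-bonded to C6. C6 carries a furan ring, joined through a ring carbon one atom away from the furan oxygen, and is bonded to C8, which completes the ring. So the two substituents sit on neighbouring ring atoms: the methyl group on C8, the furan ring on C6.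

O4-C2 rises to a double bond, and with the exocyclic oxygen on C2 this gives carbon dioxide, `O=C=O`. The four carbons left behind form an open chain: C9-C5 rises to a double bond, C5-C6 drops to a single bond, and C6-C8 rises to a double bond. The product is the conjugated diene `[CH2:9]=[CH:5]/[C:6](=[CH:8]/C)c1ccoc1`. C9 is now its terminal methylene end and C5 its inner carbon with one hydrogen. C6 still carries the furan ring, and C8 still carries the methyl group and one hydrogen, but C8 is no longer a stereocentre. As drawn, the methyl group and the furan ring stand on the same side of the new double bond at C8. Neither group has a bond among those that change.

55 reactions that we have computed ourselves make up a card of this reaction's class: each, as drawn, a retro-hetero-Diels-Alder loss of carbon dioxide from a 3,6-dihydro-2-pyranone to a diene, each with a path that joins its two ends; all of them are computed here along the path that forms the new stereogenic double bond in the (Z) form, and start from a 3,6-dihydro-2-pyranone with groups at position 6 and on the double bond. At ωB97M-V/def2-TZVP//B3LYP-D3(BJ)/def2-SVP in the gas phase, all energies are electronic; a barrier counts from the minimum at the reactant end of the path. The card's barriers have a median of 46.4 kcal/mol; eight of ten lie between 42.1 kcal/mol and 50.2 kcal/mol. The card's test on itself: each member is left out in turn and given the median of the others; the mean absolute error is 2.9 kcal/mol, and 31% of the estimates lie within two kcal/mol. The card's estimate for this reaction, made without it, comes to 46.5 kcal/mol. The barrier from the calculation itself is 43.6 kcal/mol. Against the card's middle eight tenths this barrier lies inside the span. The estimate missed by 2.9 kcal/mol, too high; that is about as large as the card's mean error of 2.9 kcal/mol. At the saddle point, for C9-C2 the card's middle eight tenths run from 1.72 Å to 1.79 Å, the card's estimate is 1.76 Å, the calculated length 1.76 Å; for C8-O4 the card's middle eight tenths run from 2.19 Å to 2.29 Å, the card's estimate is 2.25 Å, the calculated length 2.21 Å. As judged by how far its bonds have changed, the saddle point is central.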